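Student: For the step `COC(=O)[CH:6]=[N+:4]=[N-:3].C[C:5]#[CH:2]>>COC(=O)[C@H:6]1[N:4]=[N:3][C:5](C)=[CH:2]1`, how high is the barrier, and what does the transition state look like?

Tutor: The forecaster reasoned that the ester group would make the diazo unit electron-poor. To see what that thought was about, let us read the drawing slowly. The step drawn here, read from left to right, is a 1,3-dipolar cycloaddition of a diazo compound to an alkyne. Partner A is `COC(=O)[CH:6]=[N+:4]=[N-:3]`, which bears N3, N4 and C6, and partner B is `[CH:2]#[C:5]C`, which bears C2 and C5. C6 carries the ester group and is joined to N4, and N4 is joined to the terminal nitrogen N3. C2 is the terminal carbon of the triple bond, and C5 carries the methyl group. Two bonds form, C6-C2 and N3-C5, and a ring of five atoms closes: C6, N4, N3, C5 and C2. C6-N4 drops to a single bond, and the C2-C5 triple bond drops to a double bond.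

Now back to the forecaster, who had only this drawing to go on. The forecaster reasoned that the acceptor orbital of partner A would dominate. It reasoned that the methyl group on C5 would enrich C2 and make it the nucleophilic end of partner B. The forecaster thought C6 would be the most reactive end of partner A and C2 would be easy to reach, so C6-C2 should be the shorter of the two forming bonds at the transition state. N3 should be a weak nucleophile and C5 should be harder to reach with its methyl group, so N3-C5 should stay the longer one. The forecaster reasoned that the linear triple bond must bend as the ring forms, and that this bending would cost energy. The forecaster expected the methyl group on C5 to add a mild cost and the ester group to give only slight electronic help with the barrier. The forecaster expected an early transition state, with both forming bonds still distant from their final lengths and partner A still little distorted.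

Let us now go through the calculation one item at a time, starting with the shape of the path. The path runs in one stage, with a single imaginary frequency of 499i cm-1 at its saddle point. In that mode, C6-C2 makes up 60% of the stretching of the two forming bonds in the imaginary mode, and N3-C5 makes up 40% of the stretching of the two forming bonds in the imaginary mode.

Take the new carbon-carbon bond next. The optimised structure has a C6-C2 distance of 2.20 Å at the transition state. The forecast of 2.22 Å for C6-C2 was 0.02 Å too long, which counts as a hit.

Now the new carbon-nitrogen bond, on the other side of the ring. Here the optimised structure has an N3-C5 distance of 2.28 Å. The forecast of 2.60 Å for N3-C5 was 0.32 Å too long. For comparison, the finished ring has a C6-C2 distance of 1.49 Å at the product end of the path and an N3-C5 distance of 1.44 Å.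

Next, ask how far each bond has come. The charges are IAO charges and the bond orders are of Wiberg's kind, in the IAO basis, at B3LYP-D3(BJ)/def2-SVP. The bond order of C6-C2 at the transition state, 0.32, and that of N3-C5, 0.27, are about the same. The bonds inside the two partners stand at a bond order of 1.25 for C6-N4 at the transition state, a bond order of 2.53 for C2-C5 and a bond order of 2.30 for N4-N3. C6-C2 has made 31% of its change in bond order, while N3-C5 has made 25% of its change in bond order. The two forming bonds have made 28% of their change in bond order on average. The blind forecast that the transition state would be early holds: the transition state is early.

Then come the frontier orbitals of the separate partners. Partner A brings the HOMO of partner A at -6.8 eV at B3LYP-D3(BJ)/def2-SVP and the LUMO of partner A at -2.0 eV at B3LYP-D3(BJ)/def2-SVP. Partner B brings the HOMO of partner B at -7.3 eV at B3LYP-D3(BJ)/def2-SVP and the LUMO of partner B at 1.3 eV at B3LYP-D3(BJ)/def2-SVP. The gap from the HOMO of partner A to the LUMO of partner B at B3LYP-D3(BJ)/def2-SVP, 8.1 eV, is larger than the gap from the HOMO of partner B to the LUMO of partner A at B3LYP-D3(BJ)/def2-SVP, 5.3 eV. As for the charge at the saddle point, partner A has given up 0.04 e of charge at the transition state, and partner B has taken up 0.04 e of charge at the transition state.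

That leaves the energy, the thing you asked about at the start. Unless something else is named, an energy here is an electronic energy at ωB97M-V/def2-TZVP on geometries from B3LYP-D3(BJ)/def2-SVP in the gas phase and a barrier is counted from the complex of the two partners. The calculation gives a reaction energy of -43.9 kcal/mol at ωB97M-V/def2-TZVP//B3LYP-D3(BJ)/def2-SVP in the gas phase, in electronic energy, between the minima at the two ends of the path. For the climb to the saddle point, the result is a 24.1 kcal/mol barrier at ωB97M-V/def2-TZVP//B3LYP-D3(BJ)/def2-SVP in the gas phase, in electronic energy, above the complex of the two partners. The blind forecast of 18.0 kcal/mol for the barrier in electronic energy above the complex of the two partners at ωB97M-V/def2-TZVP//B3LYP-D3(BJ)/def2-SVP in the gas phase was 6.1 kcal/mol too low.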